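I start with what the forecaster could see: the structures, the bonds that change, the level and the medium. It could see no number of the calculation. I look at the same drawing now. The step as drawn is `COC(=O)c1ccc([S@@:1](=[O:7])[C@@H:4](C)[CH3:9])cc1>>COC(=O)c1ccc([S:1][OH:7])cc1.C[CH:4]=[CH2:9]`.

The step drawn here, read from left to right, is a sulfoxide syn elimination.

I read the left side atom by atom. S1 carries the aryl ring, and the ring carries an ester group para to sulfur. S1 also holds O7 by a double bond and C4 by a single bond. C4 carries a methyl group, C9 and one hydrogen. C9 is a second methyl carbon, and H9 is one of its hydrogens. Now the right side. The former H9 stands on O7, and O7 stays on S1. C4 and C9 leave as propene. I list the changes. H9-O7 forms. H9-C9 breaks. C4-S1 breaks. C9-C4 rises to a double bond, and S1-O7 drops to a single bond.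

I follow the forecaster's thinking now. It reasoned that O7 would act as an internal base on H9. It expected C4-S1 to break in the same motion. The forecaster reasoned that the para ester group would weaken the carbon-sulfur bond somewhat. It expected the same group to reduce the basicity of O7 slightly. It judged that the net effect should be modestly favourable, since cleavage of the carbon-sulfur bond should be the more demanding part of the motion. It expected no strong conjugative help for the new double bond, since the alkene would be a simple monosubstituted one. The forecaster inferred a single figure for the barrier from these points.

The forecaster reasoned that H9 would move over a short distance, so both partial bonds to H9 should be stretched. It guessed one length for H9-C9 and one for H9-O7. The forecaster thought the carbon-sulfur bond would have to be considerably elongated for the alkene to form. It expected H9 to be roughly midway in its transfer. The forecaster concluded that the transition state should be neither clearly early nor clearly late, and that it would be central.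

I turn to the height of the climb. Barriers are counted from the minimum at the reactant end of the path; unless something else is named they are given in electronic energy, in the gas phase, at ωB97M-V/def2-TZVP//B3LYP-D3(BJ)/def2-SVP. The calculation gives a barrier of 34.1 kcal/mol in electronic energy above the minimum at the reactant end of the path at ωB97M-V/def2-TZVP//B3LYP-D3(BJ)/def2-SVP in the gas phase. The blind forecast of 30.0 kcal/mol for the barrier in electronic energy above the minimum at the reactant end of the path at ωB97M-V/def2-TZVP//B3LYP-D3(BJ)/def2-SVP in the gas phase came out 4.1 kcal/mol too low. The whole step comes with an 11.9 kcal/mol reaction energy in electronic energy between the minima at the two ends of the path at ωB97M-V/def2-TZVP//B3LYP-D3(BJ)/def2-SVP in the gas phase.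

I commit to the geometry next. The breaking bond to H9 is H9-C9. It opens with an H9-C9 distance of 1.10 Å at the reactant end of the path and then stands at an H9-C9 distance of 1.31 Å at the transition state. The forecast of 1.35 Å for H9-C9 came out 0.04 Å too long, which counts as a hit. Across H9, the forming bond is H9-O7. The optimised geometry has an H9-O7 distance of 1.31 Å. The forecast of 1.30 Å for H9-O7 came out 0.01 Å too short, which counts as a hit. I still owe C4-S1. Computed, it runs from a C4-S1 distance of 1.88 Å at the reactant end of the path to a C4-S1 distance of 2.50 Å at the transition state.

Next I count bonding. The charges are IAO charges and the bond orders are of Wiberg's kind, in the IAO basis, at B3LYP-D3(BJ)/def2-SVP. The two partial bonds to H9 carry a bond order of 0.38 for H9-O7 at the transition state and a bond order of 0.50 for H9-C9. The bond order of H9-C9 at the transition state, 0.50, is larger than that of C4-S1, 0.34. For C9-C4 I find a bond order of 1.37 for C9-C4 at the transition state.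

I check the charges atom by atom. For sulfur I set S1 with a charge of 1.02 e at the reactant end of the path beside S1 with a charge of 0.63 e at the transition state. For oxygen I set O7 with a charge of -0.87 e at the reactant end of the path beside O7 with a charge of -0.70 e at the transition state. The migrating atom gives H9 with a charge of 0.15 e at the reactant end of the path and H9 with a charge of 0.23 e at the transition state. The two carbons come next. I read C4 with a charge of -0.19 e at the reactant end of the path and C4 with a charge of -0.06 e at the transition state. Then I read C9 with a charge of -0.39 e at the reactant end of the path and C9 with a charge of -0.43 e at the transition state.

How far has each bond come? H9-O7 has made 47% of its change in bond order. H9-C9 has made 49% of its change in bond order. H9-C9 and H9-O7 are about equally far along at the transition state, and along the path H9-C9 and H9-O7 change together. The carbon-sulfur side comes next. C4-S1 has made 59% of its change in bond order at the transition state. The three forming and breaking bonds have made 52% of their change in bond order on average. I commit to one more reading of the path. The path runs in one stage. One question remains for me: where does the saddle point stand on that path? The blind forecast that the transition state would be central holds: the saddle point is central.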